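The step is drawn as `COC(=O)[C:1]1=[C:3](c2ccc([N+](=O)[O-])cc2)[CH2:5][N:7]=[N:4][CH2:6]1>>COC(=O)[C:1]([C:3](c1ccc([N+](=O)[O-])cc1)=[CH2:5])=[CH2:6].[N:7]#[N:4]`, and the labels show what stands at its reacting atoms: C5 and C6 are methylene carbons, each bonded to one ring nitrogen, while C3, next to C5, carries a para-nitrophenyl group, and C1, next to C6, carries a methyl ester group through its carbonyl carbon. The step drawn here, read from left to right, is a retro-Diels-Alder loss of dinitrogen from a 3,6-dihydropyridazine to a diene.

What is the molecule on the left? The reactant `COC(=O)[C:1]1=[C:3](c2ccc([N+](=O)[O-])cc2)[CH2:5][N:7]=[N:4][CH2:6]1` is a single six-membered ring of four carbons and two adjacent nitrogens. Going round it, the atoms run C1, C3, C5, N7, N4, C6, and C6 closes back onto C1. C1 and C3 carry no hydrogen, and neither nitrogen carries a hydrogen or a group of its own.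

What stands on the right? Two separate molecules do. One is the diene `[CH2:6]=[C:1]([C:3](=[CH2:5])c1ccc([N+](=O)[O-])cc1)C(=O)OC`, an open chain of four carbons in the sequence C6, C1, C3, C5, with C6 and C5 as its methylene ends and the two substituted carbons between them. The other is dinitrogen, `[N:7]#[N:4]`, made of N4 and N7.

Which bonds are gone? Two bonds break, C5-N7 and C6-N4, and each of them joins a methylene carbon to a nitrogen.

Which bonds are new? The products join no pair of atoms that was unbonded in the reactant. C5-C3 rises to a double bond, and C1-C6 rises to a double bond. C3-C1, drawn double in the ring, drops to a single bond. N4-N7, drawn double in the ring, is a triple bond in dinitrogen.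

The comparison is of electronic energies in the gas phase; both levels are run on one set of geometries, from B3LYP-D3(BJ)/def2-SVP; reaction energies are differences between the separate, relaxed molecules of the two sides. This step's reaction energy is -29.4 kcal/mol at B3LYP-D3(BJ)/def2-SVP and -35.8 kcal/mol at B3LYP-D3(BJ)/def2-TZVP, a shift of -6.4 kcal/mol. Among the 345 steps counted for this class, the shift has a median of -6.1 kcal/mol, eight of ten from -6.6 kcal/mol to -5.5 kcal/mol; this step is among those counted and lies inside that span. Given a further step of the class, take 6.1 kcal/mol off the value at B3LYP-D3(BJ)/def2-SVP, and the result estimates that step's reaction energy at B3LYP-D3(BJ)/def2-TZVP, give or take 0.6 kcal/mol, that span's farthest reach from its median; that margin is on the change of level alone. This step by the rule: -29.4 kcal/mol less 6.1 kcal/mol comes to -35.5 kcal/mol; at B3LYP-D3(BJ)/def2-TZVP the calculation gives -35.8 kcal/mol, a gap of 0.3 kcal/mol, inside the margin.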